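The forecaster saw the drawn structures, the list of bonds that change, and the name of the method and the medium. It saw no geometry of the saddle point and no energy. The case is the step `[H]/N=[C:3](\[C:8](N)=[C:4](N)N)[CH2:7]C>>[H]/N=[C:3]1/[C@@:8](N)([CH2:7]C)[C:4]1(N)N`, in which one molecule gives one molecule.

The drawings alone fix the bookkeeping. In the reactant `[H]/N=[C:3](\[C:8](N)=[C:4](N)N)[CH2:7]C`, C3 carries the imine nitrogen, the methylene carbon C7 of the ethyl group, and C8. C8 carries one amino group and is drawn with a double bond to C4, which carries two amino groups. In the product `[H]/N=[C:3]1/[C@@:8](N)([CH2:7]C)[C:4]1(N)N`, C3, C8 and C4 make up a three-membered ring, and the ethyl group sits on C8. Two bonds are new, C7-C8 forms and C4-C3 forms, while C7-C3 breaks. The four reacting atoms make a ring of four at the transition state.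

From these drawings the forecaster reasoned toward a barrier. It thought that the reactant would profit from delocalisation of the amino lone pairs toward the imine nitrogen, and that the product would give this up for a small ring. The forecaster concluded that the step should cost energy, and that the barrier should be of the kind it associated with alkyl shifts joined to a ring closure. It argued that the amino groups on C4 and the imine nitrogen on C3 would polarise the system and ease the shift somewhat. The forecaster judged that breaking a carbon-carbon bond while closing the ring would nonetheless keep the barrier up.

For the geometry, the forecaster pictured C7 bridging C3 and C8 in a three-centre arrangement. It expected C7-C3 to be stretched beyond a normal single bond. It expected C4-C3 to be partly made but still long, since it thought that the ring would have to pucker for C3 to reach C4. Because it expected the product to lie above the reactant, the forecaster inferred that the transition state should resemble the product.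

Next to this stands the geometry of the calculation, which shows C7-C8 at 2.25 Å and C4-C3 at 1.59 Å and C7-C3 at 1.80 Å at the transition state. For how far each bond has changed a convention is needed: bond orders are Wiberg bond orders in the IAO basis and charges are IAO charges, at B3LYP-D3(BJ)/def2-SVP on the data set's geometries. On the ring-closing bond, C4-C3 has made 84% of its change in bond order at the transition state. On the two bonds of the migrating carbon, C7-C3 has made 43% of its change in bond order, and C7-C8 has made 23% of its change in bond order. For the three as a group, on average the three forming and breaking bonds stand at 50% of their change in bond order. For the fourth changing bond the calculation gives a bond order of 0.93 for C8-C4.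

The energies need a convention as well: unless something else is named, an energy here is an electronic energy at B3LYP-D3/TZVP in the gas phase, and a barrier is counted from the reactant as the data set optimised it on its own. Bond orders and charges are ours, at B3LYP-D3(BJ)/def2-SVP on the geometries of the RGD1 data set; the energies are that set's own, at B3LYP-D3/TZVP; the set assigned the saddle point to this reaction with a trained classifier, and it reports no path followed from it at a DFT level. The calculation gives a 112.0 kcal/mol barrier in electronic energy at B3LYP-D3/TZVP in the gas phase (above the reactant as the data set optimised it on its own). For the two sides it gives a reaction energy in electronic energy at B3LYP-D3/TZVP in the gas phase (between the molecules of the two sides, each as the data set optimised it on its own) that comes to 44.8 kcal/mol. For the way back it gives a reverse barrier in electronic energy at B3LYP-D3/TZVP in the gas phase (above the product as the data set optimised it on its own) that comes to 67.1 kcal/mol.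

The verdicts can now be taken item by item. On the height of the barrier: the blind forecast of 62.0 kcal/mol for the barrier in electronic energy at B3LYP-D3/TZVP in the gas phase (above the reactant as the data set optimised it on its own) lies 50.0 kcal/mol under the calculated value. On the ring-closing bond: the blind forecast of 2.05 Å for C4-C3 at the transition state is 0.46 Å longer than the calculated value. On the breaking bond: the forecast of 2.10 Å for C7-C3 is 0.30 Å longer than the calculated value. On the position of the saddle point: the blind forecast that the transition state would be late does not hold: the saddle point is central.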